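Notes to self, so I can pick this up again later. Drawing first: `Clc1cccc([S@:6](=[O:3])[S:5][CH2:4]c2ccccc2)c1>>Clc1cccc([S:6][OH:3])c1.c1ccc([CH:4]=[S:5])cc1`.

On the left, S6 is bonded to three things: the oxygen O3, a chlorophenyl ring with the chlorine meta to S6, and the second sulfur S5. S6 is also drawn as a stereocentre. S5 is bonded to C4, a benzylic carbon that bears a phenyl ring and two hydrogens, one of which is H4. So the chain O3, S6, S5, C4, H4 runs unbroken through the one reactant molecule.

On the right there are two molecules. S6 bears the chlorophenyl ring and O3, and O3 now bears the former H4. C4 bears the phenyl ring and its other hydrogen, and is double-bonded to S5. The stereocentre at S6 is gone.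

Bond bookkeeping: H4-O3 forms, H4-C4 breaks, S5-S6 breaks, O3-S6 drops to a single bond, and C4-S5 rises to a double bond.

As drawn, from left to right, this step is a syn elimination of a thiosulfinate over five centres, giving a thiocarbonyl compound and a sulfenic acid.

The saddle point and the minima on both sides were optimised at B3LYP-D3(BJ)/def2-SVP. The other two levels are single points on those geometries. Open questions: how high is the barrier at each level, where does the product side lie at each, and how many kcal/mol separate the levels?

Ground rule for these notes: unless something else is named, an energy here is an electronic energy at B3LYP-D3(BJ)/def2-SVP in the gas phase and a barrier is counted from the reactant at its lowest located minimum.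

The reference number for the comparison is a barrier that comes to 14.6 kcal/mol in electronic energy above the reactant at its lowest located minimum at B3LYP-D3(BJ)/def2-SVP in the gas phase. Same saddle point, next level: the calculation has a barrier that comes to 14.8 kcal/mol in electronic energy above the reactant at its lowest located minimum at PBE0-D3(BJ)/def2-SVP//B3LYP-D3(BJ)/def2-SVP in the gas phase. Then the third level, with the other basis set, brings a barrier that comes to 22.4 kcal/mol in electronic energy above the reactant at its lowest located minimum at PBE0-D3(BJ)/def2-TZVP//B3LYP-D3(BJ)/def2-SVP in the gas phase.

Now the product side, with the same three levels in the same order. Where do the two product molecules stand against the reactant?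

The step starts this list with a reaction energy that comes to 9.7 kcal/mol in electronic energy between the separate, relaxed molecules of the two sides at B3LYP-D3(BJ)/def2-SVP in the gas phase. Next comes a reaction energy that comes to 12.5 kcal/mol in electronic energy between the separate, relaxed molecules of the two sides at PBE0-D3(BJ)/def2-SVP//B3LYP-D3(BJ)/def2-SVP in the gas phase. The third entry is a reaction energy that comes to 20.9 kcal/mol in electronic energy between the separate, relaxed molecules of the two sides at PBE0-D3(BJ)/def2-TZVP//B3LYP-D3(BJ)/def2-SVP in the gas phase.

Back to the barrier for the shifts, each taken against the level of the geometry.

In electronic energy in the gas phase, the change from B3LYP-D3(BJ)/def2-SVP to PBE0-D3(BJ)/def2-SVP//B3LYP-D3(BJ)/def2-SVP moves the barrier, counted from the reactant at its lowest located minimum, by 0.2 kcal/mol: the two values count as about the same.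

In electronic energy in the gas phase, the change from B3LYP-D3(BJ)/def2-SVP to PBE0-D3(BJ)/def2-TZVP//B3LYP-D3(BJ)/def2-SVP raises the barrier, counted from the reactant at its lowest located minimum, by 7.8 kcal/mol.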